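Two bonds have to be made in `C/[N:3]=[N+:2](\C)[N-:5]C(=O)C(F)(F)F.C=CC[CH:6]=[CH2:8]>>C=CC[C@@H:6]1[N:3](C)[N:2](C)[N:5](C(=O)C(F)(F)F)[CH2:8]1`: N3-C6 and N5-C8. Does anything have to be broken? Nothing is drawn as broken, but N3-N2 drops to a single bond, and C6-C8 drops to a single bond. What else can the drawing tell us? The product carries a five-membered ring of C6, N3, N2, N5 and C8, with a methyl group on N3, a methyl group on N2, the trifluoroacetyl group on N5 and the allyl group on C6. The terminal double bond of that allyl group is drawn alike on both sides.

The step drawn here, read from left to right, is a 1,3-dipolar cycloaddition of an azimine to an alkene.

A drawing carries no barrier, so a sceptic asks where the energies come from. The saddle point has the endo shape, and it was optimised, with the minima on both sides, at B3LYP-D3(BJ)/def2-SVP. Each other level here is a single point on those geometries. Two questions stay open. What does a change of level do to the barrier? And how high is the barrier at each level? Any number needs its convention: unless something else is named, an energy here is an electronic energy at B3LYP-D3(BJ)/def2-SVP in the gas phase, and a barrier is counted from the separated molecules.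

Start with the shifts. What happens on going to B3LYP-D3(BJ)/6-31G(d), which differs from the level of the geometry in its basis set?

In electronic energy in the gas phase, the change from B3LYP-D3(BJ)/def2-SVP to B3LYP-D3(BJ)/6-31G(d)//B3LYP-D3(BJ)/def2-SVP moves the barrier, counted from the separated molecules, by 0.0 kcal/mol, which counts as about the same.

And what happens on going to M06-2X/6-311+G(d,p), which differs in functional and basis set alike?

In electronic energy in the gas phase, the change from B3LYP-D3(BJ)/def2-SVP to M06-2X/6-311+G(d,p)//B3LYP-D3(BJ)/def2-SVP raises the barrier, counted from the separated molecules, by 6.7 kcal/mol.

A shift alone leaves the barrier itself unknown, and each value still has to be named. The level of the geometry comes with a 5.3 kcal/mol barrier in electronic energy above the separated molecules at B3LYP-D3(BJ)/def2-SVP in the gas phase. Next in the same order stands a 5.3 kcal/mol barrier in electronic energy above the separated molecules at B3LYP-D3(BJ)/6-31G(d)//B3LYP-D3(BJ)/def2-SVP in the gas phase. The remaining level gives a 12.0 kcal/mol barrier in electronic energy above the separated molecules at M06-2X/6-311+G(d,p)//B3LYP-D3(BJ)/def2-SVP in the gas phase.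

One question is left, and it concerns the two ends of the path: what energy lies between the reactants and the product? For the level of the geometry, the calculation finds a reaction energy of -45.6 kcal/mol in electronic energy between the separate, relaxed molecules of the two sides at B3LYP-D3(BJ)/def2-SVP in the gas phase. The next value is a reaction energy of -44.4 kcal/mol in electronic energy between the separate, relaxed molecules of the two sides at B3LYP-D3(BJ)/6-31G(d)//B3LYP-D3(BJ)/def2-SVP in the gas phase. The remaining level yields a reaction energy of -47.0 kcal/mol in electronic energy between the separate, relaxed molecules of the two sides at M06-2X/6-311+G(d,p)//B3LYP-D3(BJ)/def2-SVP in the gas phase.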